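Look first at what sits on the reacting atoms in `[CH:4]#[N+:1][O-:9].CC(C)(C)[C:2]#[CH:7]>>CC(C)(C)[c:2]1[o:9][n:1][cH:4][cH:7]1`. In the first molecule C4 carries nothing but a hydrogen and is triply bonded to N1. N1 bears the formal plus charge, and O9 beside it bears the formal minus charge. In the second molecule the triple bond C7-C2 has a hydrogen on C7 and a tert-butyl group on C2. So the first molecule brings three atoms in a row, C4, N1 and O9, and the second brings its two alkyne carbons, C7 and C2.

As drawn, from left to right, this step is a 1,3-dipolar cycloaddition of a nitrile oxide to an alkyne.

As a bench chemist I read the arrow for what it demands. Two bonds form: C4-C7 joins the two carbons that carry hydrogens, and O9-C2 ties the oxygen to the carbon with the tert-butyl group. The drawing fixes that orientation. N1 stands between C4 and O9 on both sides of the arrow and takes on no new partner. C4-N1 and C7-C2 are drawn as triple bonds on the left and sit inside the ring on the right. The drawn product is a ring of five atoms, with the tert-butyl group on C2, right next to O9, and hydrogens on C4 and C7. No atom is lost on the way across.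

Now to the calculation, with two conventions for all that comes. Throughout, the level is B3LYP-D3(BJ)/def2-SVP in the gas phase, the energies are given in electronic energy and a barrier is counted from the complex of the two partners, unless something else is named. In the same way, by bond order is meant the Wiberg bond order in the IAO basis.

Where does the transition state lie? The transition state is reached at 18% of the stretch of the path in which the bonds change. The two bonds to check there are C4-C7 and O9-C2. 18% into the stretch of the path in which the bonds change, the electronic energy at B3LYP-D3(BJ)/def2-SVP in the gas phase stands at 14.8 kcal/mol above the complex of the two partners; C4-C7 is 2.18 Å long (bond order 0.28), O9-C2 is 2.57 Å long (0.16).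

And how far have the two forming bonds come by then? Early or late is judged here by the bond orders: on average the two forming bonds have come 18% of their way at the transition state (early under 40%, late over 60%), which makes it early; the place on the way, in per cent of the stretch, is a second measure.

How high is the climb? The calculation gives a barrier of 14.8 kcal/mol in electronic energy above the complex of the two partners at B3LYP-D3(BJ)/def2-SVP in the gas phase. Beside it stands a barrier of 18.0 kcal/mol in electronic energy above the complex of the two partners at ωB97M-V/def2-TZVP//B3LYP-D3(BJ)/def2-SVP in the gas phase.

Do C4-C7 and O9-C2 change together or one after the other? Along the path C4-C7 changes before O9-C2. In numbers, C4-C7 reaches half of its change at 35% of the stretch of the path in which the bonds change. Likewise, O9-C2 reaches half of its change at 58% of that stretch.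

The path runs in one stage.

What do C4-C7 and O9-C2 look like near the close of that stretch? 99% into the stretch of the path in which the bonds change, the electronic energy at B3LYP-D3(BJ)/def2-SVP in the gas phase stands at 67.7 kcal/mol below the complex of the two partners; C4-C7 is 1.44 Å long (bond order 1.22), O9-C2 is 1.46 Å long (1.05).

The point at 99% of that stretch is not the path's end: its energy stands 11.8 kcal/mol above the minimum at the product end of the path. For the whole step the calculation finds a reaction energy that comes to -79.5 kcal/mol in electronic energy between the minima at the two ends of the path at B3LYP-D3(BJ)/def2-SVP in the gas phase.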